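The groups around the reacting atoms can be read from the drawing: `c1c(F)c(N2C[C@H]([N:7](CCC[CH2:3][Br:8])C)[C@H]2C)c(c2c1c(=O)c(cn2C1CC1)C(=O)O)F>>c1c(c(c(c2n(C3CC3)cc(c(=O)c21)C(O)=O)F)N1[C@H](C)[C@H](C1)[N+:7]1(C)[CH2:3]CCC1)F.[Br-:8]`. N7 carries a methyl group, a carbon of the four-membered ring and a chain of carbons, and it bears no hydrogen. C3 is a methylene group at the far terminus of that chain, bonded to Br8, and three further methylene groups lie between C3 and N7.

In kind, the step is a displacement of bromide by an amine of the same chain, which closes a ring.

Which bonds have to change? N7-C3 forms and C3-Br8 breaks. The product side shows a new five-membered ring, a nitrogen with four carbon neighbours and a formal positive charge, and a bromide anion. The four-membered ring and the fluorinated ring system appear unchanged on both sides.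

What is the breaking bond like in the reactant? The computed structure has C3-Br8 at 1.95 Å in the path's first minimum.

How long are the two bonds at the transition state, where C3 has both nitrogen and bromine as partners? The transition state shows N7-C3 measuring 1.99 Å and C3-Br8 at 2.52 Å at the saddle point. In the product, the new ring has N7-C3 at 1.51 Å at the product end of the path.

How much bonding do those two distances carry? For this question, the Wiberg bond orders are those of GFN2-xTB. The saddle point has N7-C3 with a bond order of 0.35 at the transition state, beside C3-Br8 with a bond order of 0.53.

How high is the step, then? Behind both geometries and energies stands OrbMol v2, a neural network potential. For the energies, barriers count from the reactant-side minimum, as gas-phase free energy (low modes treated after Grimme, 1 atm and 298 K), unless said otherwise. The computation shows a 25.4 kcal/mol barrier. One starting conformer underlies the barrier.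

And how do the two sides compare in energy? The ring closure comes out with a reaction energy of -0.1 kcal/mol between the path's two minima, where the products remain together as an ion pair. The potential was trained to match ωB97M-V in def2-TZVPD.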